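In `C/[C:6](=[CH:2]/[C:9](c1ccncc1)=[O:5])[O:1][CH:3]=O>>C[C:6](/[CH:2]=[C:9](/c1ccncc1)[O:5][CH:3]=O)=[O:1]`, C6 carries a methyl group and O1, and O1 in turn carries the formyl group, whose carbon is C3; C9 carries the carbonyl oxygen O5 and a pyridine ring, joined through the ring carbon opposite the nitrogen. The step drawn here, read from left to right, is a 1,5-shift of an acyl group between the two oxygens of an enol ester of a 1,3-dicarbonyl compound.

Between C6 and C9 stands C2, which bears one hydrogen and is their sole link, so the chain O1, C6, C2, C9, O5 runs through five atoms. In the reactant `C/[C:6](=[CH:2]/[C:9](=[O:5])c1ccncc1)[O:1][CH:3]=O`, C2 and C6 share a carbon-carbon double bond, C9 and O5 share a carbonyl double bond, and O1 is a singly bonded ester oxygen between C6 and C3. No atom in either structure carries a formal charge as drawn. The ring nitrogen stands apart from every bond that changes, and the methyl group keeps its place on C6.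

One bond breaks and one forms: O1-C3 breaks and O5-C3 forms. The hydrogen and the unlabelled doubly bonded oxygen remain on C3 on both sides of the arrow, so the formyl group passes intact from one oxygen to the other. Four bonds of the chain change their order as drawn: C9-C2 rises to a double bond, C6-O1 rises to a double bond, O5-C9 drops to a single bond, and C2-C6 drops to a single bond. What is new in the product `C[C:6](=[O:1])/[CH:2]=[C:9](\[O:5][CH:3]=O)c1ccncc1` is a methyl ketone at C6 and a formate ester on O5.

Barriers from the reactant at its lowest located minimum, in electronic energy, in the gas phase, on geometries optimised at B3LYP-D3(BJ)/def2-SVP. The barrier of this step: 10.4 kcal/mol at B3LYP/def2-SVP; 10.5 kcal/mol at B3LYP-D3(BJ)/def2-SVP; the move, +0.1 kcal/mol. For that change the class's median is -0.1 kcal/mol over 160 steps computed alike; eight of ten lie between -1.7 kcal/mol and +0.3 kcal/mol; this step lies inside that span. The class's median move, -0.1 kcal/mol, is small: what counts on a next step of this class computed alike is the allowance: the barrier at B3LYP/def2-SVP with the median added came within 1.6 kcal/mol of the barrier at B3LYP-D3(BJ)/def2-SVP in eight of ten or more of these steps. Tried on this step: 10.3 kcal/mol expected, 10.5 kcal/mol found at B3LYP-D3(BJ)/def2-SVP: off by 0.2 kcal/mol, inside the allowance.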